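`F/[CH:3]=[CH:5]/[CH:4]=[CH2:8].C1COC([CH:9]=[O:1])O1`

Which end of the chain in `F/[CH:3]=[CH:5]/[CH:4]=[CH2:8]` takes the carbonyl carbon C9 of `C1COC([CH:9]=[O:1])O1`?

The first molecule is a chain of four carbons, with fluorine on C3, double bonds at C3-C5 and C4-C8, and a methylene end at C8. The second carries a five-membered ring with two oxygens, and that ring is attached to C9, which is double-bonded to O1. A six-membered ring closes in either orientation, and O1 is its one oxygen. In that ring C5-C4 rises to a double bond, while C3-C5, C4-C8 and C9-O1 each drop to a single bond.

The fork lies in the two bonds that form. In the ortho orientation, drawn as `F/[CH:3]=[CH:5]/[CH:4]=[CH2:8].C1COC([CH:9]=[O:1])O1>>F[C@H:3]1[CH:5]=[CH:4][CH2:8][O:1][C@@H:9]1C1OCCO1`, C3-C9 and C8-O1 form, and the fluorine-bearing carbon ends up bonded to C9. In the meta orientation, drawn as `F/[CH:3]=[CH:5]/[CH:4]=[CH2:8].C1COC([CH:9]=[O:1])O1>>F[C@@H:3]1[CH:5]=[CH:4][CH2:8][C@@H:9](C2OCCO2)[O:1]1`, C8-C9 and C3-O1 form, and the fluorine-bearing carbon ends up bonded to O1. Each orientation goes by two names, exo and endo, with the same bonds made. The exo ortho path ends in `F[C@H]1C=CCO[C@@H]1C1OCCO1`, the endo ortho path in `F[C@H]1C=CCO[C@H]1C1OCCO1`, the exo meta path in `F[C@@H]1C=CC[C@@H](C2OCCO2)O1` and the endo meta path in `F[C@@H]1C=CC[C@H](C2OCCO2)O1`. On all four, the reacting atoms form a ring of six atoms at the transition state.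

Three questions are open. How far has each new bond come at each transition state? How high is each barrier? Does the gap between barriers lie between the two orientations, between exo and endo, or in both?

For the progress of each bond, bond orders are Wiberg bond orders in the IAO basis, at B3LYP-D3(BJ)/def2-SVP. Begin with the ortho paths, where C3-C9 and C8-O1 are the new bonds. C3-C9 stands at 45% of its change in bond order at the transition state of the exo ortho path, and C8-O1 stands at 36% of its change in bond order. The endo form has the same two bonds: C3-C9 stands at 47% of its change in bond order at the transition state of the endo ortho path, and C8-O1 stands at 34% of its change in bond order. Condensing each pair into one number, the calculation has a synchronicity of 0.88 at the transition state of the exo ortho path and a synchronicity of 0.83 at the transition state of the endo ortho path. On average the two forming bonds stand at 40% of their change in bond order at the transition state of the exo ortho path, and on average the two forming bonds stand at 40% of their change in bond order at the transition state of the endo ortho path. Placed on the path as a whole, the transition state of the exo ortho path is central, and the transition state of the endo ortho path is central.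

On the meta paths the new bonds are C8-C9 and C3-O1. C8-C9 stands at 43% of its change in bond order at the transition state of the exo meta path, and C3-O1 stands at 29% of its change in bond order. The endo form shows this: C8-C9 stands at 46% of its change in bond order at the transition state of the endo meta path, and C3-O1 stands at 25% of its change in bond order. Of this pair, at the transition state of the endo meta path, C8-C9 is further along than C3-O1. The balance of the two bonds comes to a synchronicity of 0.80 at the transition state of the exo meta path and a synchronicity of 0.71 at the transition state of the endo meta path. On average the two forming bonds stand at 36% of their change in bond order at the transition state of the exo meta path, and on average the two forming bonds stand at 36% of their change in bond order at the transition state of the endo meta path. Placed on the path as a whole, the transition state of the exo meta path is early, and the transition state of the endo meta path is early.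

Now the heights of the four barriers. The setting, unless another is named: electronic energy, ωB97M-V/def2-TZVP//B3LYP-D3(BJ)/def2-SVP, the gas phase, with a barrier measured from the separated molecules. In rising order of the barrier in electronic energy above the separated molecules at ωB97M-V/def2-TZVP//B3LYP-D3(BJ)/def2-SVP in the gas phase: the endo meta path, 16.1 kcal/mol, and the exo meta path, 16.1 kcal/mol, about the same; the exo ortho path, 20.5 kcal/mol, and the endo ortho path, 20.8 kcal/mol, about the same.

Take the pairs in turn. Within the meta orientation, the barrier in electronic energy above the separated molecules at ωB97M-V/def2-TZVP//B3LYP-D3(BJ)/def2-SVP in the gas phase of the exo meta path and that of the endo meta path lie 0.0 kcal/mol apart, which counts as about the same, and the exo meta path and the endo meta path lie too close to name a winner. For the two exo paths, the barrier in electronic energy above the separated molecules at ωB97M-V/def2-TZVP//B3LYP-D3(BJ)/def2-SVP in the gas phase of the exo ortho path lies 4.4 kcal/mol above that of the exo meta path. Across orientation and name at once, the barrier in electronic energy above the separated molecules at ωB97M-V/def2-TZVP//B3LYP-D3(BJ)/def2-SVP in the gas phase of the exo meta path lies 4.7 kcal/mol below that of the endo ortho path. The series as a whole spans a range of 4.7 kcal/mol between the lowest and the highest value of the barrier in electronic energy above the separated molecules at ωB97M-V/def2-TZVP//B3LYP-D3(BJ)/def2-SVP in the gas phase in the series.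

The same four transition states can also be read at the level of the geometries. Two of the values are a barrier of 9.7 kcal/mol in electronic energy above the separated molecules at B3LYP-D3(BJ)/def2-SVP in the gas phase on the exo meta path and a barrier of 10.0 kcal/mol in electronic energy above the separated molecules at B3LYP-D3(BJ)/def2-SVP in the gas phase on the endo meta path. The remaining two are a barrier of 13.8 kcal/mol in electronic energy above the separated molecules at B3LYP-D3(BJ)/def2-SVP in the gas phase on the exo ortho path and a barrier of 14.0 kcal/mol in electronic energy above the separated molecules at B3LYP-D3(BJ)/def2-SVP in the gas phase on the endo ortho path.

The four product rings, set against the separated molecules, give a second row of numbers. In rising order of the reaction energy in electronic energy between the separate, relaxed molecules of the two sides at ωB97M-V/def2-TZVP//B3LYP-D3(BJ)/def2-SVP in the gas phase: the exo meta path, -41.2 kcal/mol; the endo meta path, -38.6 kcal/mol; the exo ortho path, -32.7 kcal/mol; the endo ortho path, -28.9 kcal/mol.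

Does the reaction energy go along with the barrier here?

Among the four paths, in every pair that differs in both, the lower barrier in electronic energy above the separated molecules at ωB97M-V/def2-TZVP//B3LYP-D3(BJ)/def2-SVP in the gas phase goes with the lower reaction energy between the separate, relaxed molecules of the two sides.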